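`COC/[CH:7]=[N+:1]1\CCC(=O)[N-:4]1.[CH2:9]=[O:8]`

Study notes, for when I come back to this step. C7 is a carbon with one hydrogen and a methoxymethyl group on it, and it is doubly bonded to N1. N1 carries the formal positive charge and is bonded to N4, which carries the formal negative charge. N4 sits next to the ring carbonyl carbon, and N1 sits next to a ring methylene. Counting round that ring gives five atoms: two nitrogens, two methylenes and the carbonyl carbon. The other partner is formaldehyde: C9 is a methylene end, doubly bonded to O8.

The reaction as drawn: `COC/[CH:7]=[N+:1]1\CCC(=O)[N-:4]1.[CH2:9]=[O:8]>>COC[C@H:7]1[N:1]2CCC(=O)[N:4]2[O:8][CH2:9]1`. As drawn, from left to right, this step is a 1,3-dipolar cycloaddition of an azomethine imine to a carbonyl group. This way round is one of two ways in which these two partners could add; calculation alone does not settle which way such partners take in an experiment.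

Reading the drawing: two bonds form, C7-C9 and N4-O8. C7-N1 drops to a single bond, and so does C9-O8. The new ring runs C7, N1, N4, O8, C9 and back to C7. The product has two five-membered rings sharing a nitrogen-nitrogen bond, and both nitrogens are formally uncharged there. The methoxymethyl group and the ring carbonyl group stand outside the bonds drawn as changing.

Two conventions for everything below. Unless something else is named, barriers are counted from the complex of the two partners and given in electronic energy, in the gas phase, at B3LYP-D3(BJ)/def2-SVP. Charges are IAO charges and bond orders are Wiberg bond orders in the IAO basis.

Still open: how high the path climbs, where its top lies, and how the two new bonds share out the change. Now the atom pairs to watch along the way, C7 with C9 and N4 with O8. 25% of the way along the stretch of the path in which the bonds change, the electronic energy at B3LYP-D3(BJ)/def2-SVP in the gas phase lies 15.0 kcal/mol above the complex of the two partners; C7-C9 measures 2.28 Å (bond order 0.18), N4-O8 measures 2.45 Å (0.08).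

How high is the top of the path? The calculation gives a 22.9 kcal/mol barrier above the complex of the two partners, in electronic energy at B3LYP-D3(BJ)/def2-SVP in the gas phase. Right beside it stands a 24.3 kcal/mol barrier above the complex of the two partners, in electronic energy at ωB97M-V/def2-TZVP//B3LYP-D3(BJ)/def2-SVP in the gas phase.

Where on the stretch does the transition state lie? The transition state comes at 59% of the stretch of the path in which the bonds change. The two forming bonds have made 52% of their change in bond order at the transition state, on average: by that measure (under 40% early, over 60% late) it is central; where it lies on the way, in per cent of the stretch, is another measure.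

Do C7-C9 and N4-O8 change together or one after the other? Along the path C7-C9 changes before N4-O8. Bond by bond, C7-C9 has made half of its change by 48% of the stretch of the path in which the bonds change, and N4-O8 has made half of its change by 72% of that stretch. At the transition state, N4-O8 is less advanced than C7-C9. Along the path the bonds change in one stage.

Back to N4 and O8, with C7 and C9 beside them. 74% of the way along the stretch of the path in which the bonds change, the electronic energy at B3LYP-D3(BJ)/def2-SVP in the gas phase lies 22.3 kcal/mol above the complex of the two partners; C7-C9 measures 1.65 Å (bond order 0.82), N4-O8 measures 1.98 Å (0.44).

From the point at 74% of that stretch the energy has 3.0 kcal/mol yet to fall to the minimum at the product end of the path. The calculation gives a reaction energy of 19.3 kcal/mol between the minima at the two ends of the path, in electronic energy at B3LYP-D3(BJ)/def2-SVP in the gas phase. With the geometries unchanged, a better level, ωB97M-V/def2-TZVP, gives this step a reaction energy of +12.1 kcal/mol.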